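Student: Here is `O=C1CC[N+:9](=[CH2:1])[N-:4]1.C[C:8](C1CC1)=[CH2:2]>>C[C@:8]1(C2CC2)[N:4]2C(=O)CC[N:9]2[CH2:1][CH2:2]1`: which partner gives electrons, and how far has each new bond come at the transition state?

Tutor: Start with the frontier orbitals, and with who is who: partner A is `[CH2:1]=[N+:9]1CCC(=O)[N-:4]1`, which bears C1, N4 and N9, and partner B is `[CH2:2]=[C:8](C)C1CC1`, which bears C2 and C8. The orbitals of the first molecule to look at are the HOMO of partner A at -6.2 eV at B3LYP-D3(BJ)/def2-SVP and the LUMO of partner A at -1.7 eV at B3LYP-D3(BJ)/def2-SVP. Across from them stand the HOMO of partner B at -6.4 eV at B3LYP-D3(BJ)/def2-SVP and the LUMO of partner B at 0.5 eV at B3LYP-D3(BJ)/def2-SVP. Paired across, the gap from the HOMO of partner B to the LUMO of partner A at B3LYP-D3(BJ)/def2-SVP, 4.7 eV, is smaller than the gap from the HOMO of partner A to the LUMO of partner B at B3LYP-D3(BJ)/def2-SVP, 6.7 eV.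

Now read the structures. The step drawn here, read from left to right, is a 1,3-dipolar cycloaddition of an azomethine imine to an alkene. C1 is the methylene end on N9, which carries the formal positive charge. N4 carries the formal negative charge and stands next to the ring carbonyl group. C2 is the methylene end of the alkene, and C8 bears the methyl group and the cyclopropyl group. Two bonds form, C1-C2 and N4-C8. C1-N9 drops to a single bond, and C2-C8 drops to a single bond.

Do the two new bonds arise in one stage, and does either of them run ahead? The path has a single stage. The saddle point shows lengths of 2.08 Å for C1-C2 and 2.50 Å for N4-C8 at the transition state. Set beside these are C1-C2 at 1.53 Å at the product end of the path and N4-C8 at 1.47 Å. To say how far each bond has come, we need a measure: the bond orders are of Wiberg's kind, in the IAO basis and the charges are IAO charges, at B3LYP-D3(BJ)/def2-SVP. With it, the bond order of C1-C2 at the transition state, 0.45, is larger than that of N4-C8, 0.19. In terms of progress, C1-C2 has covered 45% of the way to its product bond order at the transition state, and N4-C8 has covered 20% of the way to its product bond order. Along the path N4-C8 lags behind C1-C2.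

Where does this point lie on the way from reactants to product? The saddle point is early. And your question on electrons: has charge moved by then, and in which direction? Partner B has given up 0.11 e of charge at the transition state.

How high is the climb? The level is M06-2X/def2-TZVP//B3LYP-D3(BJ)/def2-SVP in the gas phase, the energies are given in free energy (low modes after Grimme, 1 atm) and a barrier is counted from the complex of the two partners, unless something else is named. The transition state computed for this step is the endo one. The calculation gives a 19.2 kcal/mol barrier at M06-2X/def2-TZVP//B3LYP-D3(BJ)/def2-SVP in the gas phase, in free energy (low modes after Grimme, 1 atm), above the complex of the two partners. Where does the step end? In the optimised path it closes with a -28.0 kcal/mol reaction energy at M06-2X/def2-TZVP//B3LYP-D3(BJ)/def2-SVP in the gas phase, in free energy (low modes after Grimme, 1 atm), between the minima at the two ends of the path.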